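`C[C:3](=[CH2:6])[C:7](F)=[CH2:9].C/[N:2]=[CH:5]/c1cccnc1`

Every member of this series starts from the same diene, `C=C(C)C(=C)F`. Labelled `C[C:3](=[CH2:6])[C:7](F)=[CH2:9]`, it carries a methyl group on C3 and a fluorine atom on C7, its two inner carbons, while C6 and C9 are its methylene ends. The partner is an imine in which N2 bears a methyl group and C5 bears one hydrogen and the group that varies. For the 3-pyridyl member the reaction as drawn is `C[C:3](=[CH2:6])[C:7](F)=[CH2:9].C/[N:2]=[CH:5]/c1cccnc1>>C[C:3]1=[C:7](F)[CH2:9][C@@H:5](c2cccnc2)[N:2](C)[CH2:6]1`. Two bonds form, C9-C5 and C6-N2, so the fluorinated end of the diene joins the imine carbon and the methylated end joins the imine nitrogen. C5-N2 drops to a single bond, C9-C7 drops to a single bond, C3-C6 drops to a single bond, and C7-C3 rises to a double bond. The product `C[C:3]1=[C:7](F)[CH2:9][C@@H:5](c2cccnc2)[N:2](C)[CH2:6]1` holds a six-membered ring that contains N2. At the transition state the reacting atoms form a ring of six atoms in all five members. The varied group thus sits directly on a reacting atom, the carbon of the imine.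

The imines are the 3-pyridyl member `C/[N:2]=[CH:5]/c1cccnc1`, the cyclopropyl member `C/[N:2]=[CH:5]/C1CC1`, the 4-pyridyl member `C/[N:2]=[CH:5]/c1ccncc1`, the propyl member `CCC/[CH:5]=[N:2]/C` and the ethyl member `CC/[CH:5]=[N:2]/C`. As drawn, they fall into three groups. The two pyridyl members join C5 to a carbon of a six-membered ring that contains one nitrogen atom. In the 3-pyridyl member one ring carbon stands between that nitrogen and the carbon bonded to C5; in the 4-pyridyl member the nitrogen lies opposite the carbon bonded to C5. The cyclopropyl member joins C5 to a three-membered carbon ring. The propyl and ethyl members join C5 to an open chain through a methylene group, and their chains differ by one methylene group.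

From the structures, the forecaster reasoned that the barrier would fall as the imine became a better acceptor. It thought that both pyridyl rings would pull density away from C5. The forecaster argued that direct conjugation of the ring nitrogen with C5 should make the 4-pyridyl ring the stronger withdrawing group, and that the nitrogen of the 3-pyridyl ring would act mostly inductively. The 4-pyridyl member was therefore expected to have the lowest barrier and the 3-pyridyl member the next. The remaining three groups were thought to lack this activation. The forecaster judged that the compact cyclopropyl group would put its member just below the two plain alkyl members. The forecaster expected that the longer propyl chain would add a little attractive contact with the diene, and that the ethyl member would have the highest barrier.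

The setting, unless another is named: electronic energy, ωB97M-V/def2-TZVP//B3LYP-D3(BJ)/def2-SVP, the gas phase, with a barrier measured from the separated molecules. The blind forecast that the barriers would rise in the order the 4-pyridyl member, the 3-pyridyl member, the cyclopropyl member, the propyl member and the ethyl member holds as far as the calculation tells them apart: in rising order of the barrier in electronic energy above the separated molecules at ωB97M-V/def2-TZVP//B3LYP-D3(BJ)/def2-SVP in the gas phase: the 3-pyridyl member, 24.6 kcal/mol, and the 4-pyridyl member, 24.8 kcal/mol, about the same; the propyl member, 26.7 kcal/mol, and the ethyl member, 27.3 kcal/mol, and the cyclopropyl member, 27.7 kcal/mol, about the same. Across the five members the calculation finds a range of 3.1 kcal/mol between the lowest and the highest value of the barrier in electronic energy above the separated molecules at ωB97M-V/def2-TZVP//B3LYP-D3(BJ)/def2-SVP in the gas phase in the series. Beside it stands a range of 3.7 kcal/mol between the lowest and the highest value of the barrier in electronic energy above the separated molecules at B3LYP-D3(BJ)/def2-SVP in the gas phase in the series.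

Now the reaction energies. For the two pyridyl members the calculation arrives at a reaction energy for the 3-pyridyl member of -33.3 kcal/mol in electronic energy between the separate, relaxed molecules of the two sides at ωB97M-V/def2-TZVP//B3LYP-D3(BJ)/def2-SVP in the gas phase and a reaction energy for the 4-pyridyl member of -32.1 kcal/mol in electronic energy between the separate, relaxed molecules of the two sides at ωB97M-V/def2-TZVP//B3LYP-D3(BJ)/def2-SVP in the gas phase. The cyclopropyl member comes in with a reaction energy for the cyclopropyl member of -32.9 kcal/mol in electronic energy between the separate, relaxed molecules of the two sides at ωB97M-V/def2-TZVP//B3LYP-D3(BJ)/def2-SVP in the gas phase. The open chains stand at a reaction energy for the propyl member of -33.6 kcal/mol in electronic energy between the separate, relaxed molecules of the two sides at ωB97M-V/def2-TZVP//B3LYP-D3(BJ)/def2-SVP in the gas phase and a reaction energy for the ethyl member of -33.1 kcal/mol in electronic energy between the separate, relaxed molecules of the two sides at ωB97M-V/def2-TZVP//B3LYP-D3(BJ)/def2-SVP in the gas phase.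

And the C9-C5 distance at the transition state? In rising order of the length of C9-C5 at the transition state: the ethyl member, 2.19 Å, and the propyl member, 2.19 Å, about the same; the cyclopropyl member, 2.23 Å; the 4-pyridyl member, 2.27 Å; the 3-pyridyl member, 2.41 Å. Among the five members, in every pair that differs in both, the lower barrier in electronic energy above the separated molecules at ωB97M-V/def2-TZVP//B3LYP-D3(BJ)/def2-SVP in the gas phase goes with the longer C9-C5 distance at the transition state. The other new bond is C6-N2. In rising order of the length of C6-N2 at the transition state: the 3-pyridyl member, 1.89 Å; the 4-pyridyl member, 1.98 Å, and the cyclopropyl member, 2.00 Å, about the same; the ethyl member, 2.07 Å, and the propyl member, 2.07 Å, about the same. Among the five members, in every pair that differs in both, the lower barrier in electronic energy above the separated molecules at ωB97M-V/def2-TZVP//B3LYP-D3(BJ)/def2-SVP in the gas phase goes with the shorter C6-N2 distance at the transition state; in one further pair the barrier differs though that distance does not. For the bond progress and the charges, the charges are IAO charges and the bond orders are of Wiberg's kind, in the IAO basis, at B3LYP-D3(BJ)/def2-SVP.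

Three members give a clear answer on the two new bonds. C6-N2 is further along than C9-C5 at the transition state of the 3-pyridyl member. C6-N2 and C9-C5 are about equally far along at the transition state of the ethyl member, and at the transition state of the propyl member, C6-N2 and C9-C5 are about equally far along. On the position along the path, the transition state is central in all five members.

The charge on the imine carbon comes next. In rising order of the charge on C5 at the transition state: the 3-pyridyl member, 0.00 e, and the 4-pyridyl member, 0.00 e, about the same; the cyclopropyl member, 0.03 e, and the ethyl member, 0.03 e, and the propyl member, 0.03 e, about the same. On N2 the calculation places -0.23 e on N2 at the transition state of the 3-pyridyl member, -0.25 e on N2 at the transition state of the 4-pyridyl member and -0.26 e on N2 at the transition state of the cyclopropyl member. The open chains give -0.27 e on N2 at the transition state of the propyl member and -0.28 e on N2 at the transition state of the ethyl member.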